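Start with the groups as drawn in `Cc1ccc(C[CH:6]=[O+:9][BH-:3](C)C)cc1>>Cc1ccc(C[CH2:6][O:9][B:3](C)C)cc1`. B3 carries two methyl groups and H3, and its fourth bond goes to O9; B3 has a formal minus charge, and O9 a formal plus. C6 is the carbonyl carbon of the aldehyde part: double-bonded to O9, it bears one hydrogen of its own and a methylene group. That methylene group is the link to a benzene ring, which has a methyl group at the para position. The reactant is a single molecule, the aldehyde with dimethylborane attached at its oxygen. B3 and C6 are both bonded to O9, the one atom between them. In the step itself H3 passes from boron to carbon: the B3-H3 bond breaks, the H3-C6 bond forms, and C6-O9 drops to a single bond. The product is a neutral molecule with no formal charges: C6 now bears two hydrogens, and B3, left with its two methyl groups and O9, has three bonds.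

A card (a summary in numbers, counted over reactions of one class) of this reaction's class rests on 44 reactions that we have computed ourselves; each is, as drawn, a hydride shift from boron to carbon in the Lewis adduct of a borane and a carbonyl compound; they all start from the adduct of an aldehyde whose formyl group stands on a CH2 group, and borane or dimethylborane, and have their barrier counted from that adduct, not from the free reactants. The setting: electronic energy, ωB97M-V/def2-TZVP//B3LYP-D3(BJ)/def2-SVP, the gas phase; a barrier is measured from the minimum at the reactant end of the path. With 12.6 kcal/mol as their median, eight of ten of the card's barriers fall between 9.7 kcal/mol and 14.0 kcal/mol. With each member left out in turn, the median of the others misses its barrier by 1.6 kcal/mol on the mean and comes within two kcal/mol for 73% of them. For this reaction, left out of the count, the card says 12.6 kcal/mol. This reaction's own calculation finds a barrier of 10.2 kcal/mol. This barrier lies inside the span in which eight of ten of the card's barriers lie. The estimate stands 2.4 kcal/mol too high, which is larger than the 1.6 kcal/mol that the card errs by on the mean. At the saddle point, for H3-C6 the card's middle eight tenths run from 1.92 Å to 2.12 Å, the card's estimate is 2.05 Å, the calculated length 1.93 Å; for B3-H3 the card's middle eight tenths run from 1.24 Å to 1.26 Å, the card's estimate is 1.25 Å, the calculated length 1.25 Å.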